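The bonds to be made and broken are named by the atom labels of the reaction as drawn: `[CH:9]#[N+:7][S-:3].C=CCOC(=O)[CH:6]=[CH2:1]>>C=CCOC(=O)[C@@H:6]1[S:3][N:7]=[CH:9][CH2:1]1`. The step drawn here, read from left to right, is a 1,3-dipolar cycloaddition of a nitrile sulfide to an alkene. Two bonds form, C9-C1 and S3-C6, and no bond breaks outright. C9-N7 drops to a double bond, and C1-C6 drops to a single bond. Two molecules stand on the left side. One is `[CH:9]#[N+:7][S-:3]`, a nitrile sulfide with a chain of three heavy atoms: C9 carries one hydrogen and a triple bond to N7, N7 carries a formal positive charge, and S3 carries a formal negative charge. The other, `C=CCOC(=O)[CH:6]=[CH2:1]`, is allyl acrylate, an ester whose acid part ends in the double bond C1-C6. C1 is a methylene end with two hydrogens, and C6 carries one hydrogen and the ester group. One molecule stands on the right side: `C=CCOC(=O)[C@H:6]1[CH2:1][CH:9]=[N:7][S:3]1`, a five-membered ring of three carbons, one nitrogen and one sulfur, with the allyl ester group as its one substituent and with no formal charges. C6, bonded to S3, C1, the ester carbon and a hydrogen, is a stereocentre, drawn with one configuration. Electronic energies in the gas phase are used throughout; each reaction energy is taken between the separate, relaxed molecules of the two sides; only the level of the energy changes: the geometries are those of B3LYP-D3(BJ)/def2-SVP. From B3LYP-D3(BJ)/def2-SVP to ωB97M-V/def2-TZVP this step's reaction energy goes from -47.4 kcal/mol to -53.5 kcal/mol; that is a shift of -6.1 kcal/mol. Among the 792 steps counted for this class, shifts run from -9.4 kcal/mol to -6.3 kcal/mol in eight cases of ten, with a median of -7.6 kcal/mol; this step is among those counted and lies over that span. Given a further step of the class, take 7.6 kcal/mol off its reaction energy at B3LYP-D3(BJ)/def2-SVP to estimate the one at ωB97M-V/def2-TZVP, with a margin of 1.8 kcal/mol, that span's farthest reach from its median; the margin is on the shift between the two levels alone, not on how accurate either level is. Worked on this step, -47.4 kcal/mol less 7.6 kcal/mol makes -55.0 kcal/mol, against -53.5 kcal/mol at ωB97M-V/def2-TZVP, 1.5 kcal/mol away, inside the margin; a step beyond the span's end nearer the median can still lie inside the margin, which is the span's longer side.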